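`CS(=O)(=O)[N:4]=[N+:3]=[N-:5].c1cc([C:8]#[CH:9])ccn1`

Look at the two molecules as drawn. On one side you have an azide chain, N4, N3, N5, and N4 carries a methanesulfonyl group through its sulfur. N5 sits at the open end of that chain. On the other side you have a terminal alkyne: C8 carries a pyridine ring, joined at the ring carbon opposite the ring nitrogen, and C9 carries a hydrogen. Here is the step as drawn: `CS(=O)(=O)[N:4]=[N+:3]=[N-:5].c1cc([C:8]#[CH:9])ccn1>>CS(=O)(=O)[n:4]1[n:3][n:5][cH:9][c:8]1-c1ccncc1`.

The step drawn here, read from left to right, is a 1,3-dipolar cycloaddition of an azide to an alkyne.

Which bonds are new? N4-C8 and N5-C9, two bonds, and they close a five-membered ring of N4, N3, N5, C9 and C8. In the product the methanesulfonyl group is still on N4 and the pyridine ring is still on C8, and those two ring atoms are now neighbours.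

The saddle point of this step and the minima on both sides were optimised at B3LYP-D3(BJ)/def2-SVP, the geometry's own level. Two further levels, M06-2X/6-31G(d) and M06-2X/6-311+G(d,p), are single points on those geometries. What do you want to know? How high is the barrier at each level? How far does the number differ from level to level? And what is the reaction energy at each?

Keep one convention in mind: what follows is electronic energy at B3LYP-D3(BJ)/def2-SVP in the gas phase wherever nothing else is named, with each barrier counted from the separated molecules.

Start with the shifts, and take the two basis sets in turn. In electronic energy in the gas phase, the change from B3LYP-D3(BJ)/def2-SVP to M06-2X/6-31G(d)//B3LYP-D3(BJ)/def2-SVP raises the barrier, counted from the separated molecules, by 5.3 kcal/mol. Now the other basis set: in electronic energy in the gas phase, the change from B3LYP-D3(BJ)/def2-SVP to M06-2X/6-311+G(d,p)//B3LYP-D3(BJ)/def2-SVP raises the barrier, counted from the separated molecules, by 6.3 kcal/mol.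

And the barriers themselves? For `CS(=O)(=O)N=[N+]=[N-]` meeting `C#Cc1ccncc1`, the calculation gives a barrier of 12.7 kcal/mol at B3LYP-D3(BJ)/def2-SVP in the gas phase, in electronic energy, above the separated molecules. Next comes a barrier of 18.0 kcal/mol at M06-2X/6-31G(d)//B3LYP-D3(BJ)/def2-SVP in the gas phase, in electronic energy, above the separated molecules. Then you have a barrier of 19.0 kcal/mol at M06-2X/6-311+G(d,p)//B3LYP-D3(BJ)/def2-SVP in the gas phase, in electronic energy, above the separated molecules.

Now turn to the far end of the path. What about the product `CS(=O)(=O)n1nncc1-c1ccncc1` against the two starting molecules? The calculation puts the step at a reaction energy of -66.7 kcal/mol at B3LYP-D3(BJ)/def2-SVP in the gas phase, in electronic energy, between the separate, relaxed molecules of the two sides. Next comes a reaction energy of -69.0 kcal/mol at M06-2X/6-31G(d)//B3LYP-D3(BJ)/def2-SVP in the gas phase, in electronic energy, between the separate, relaxed molecules of the two sides. Then you have a reaction energy of -64.0 kcal/mol at M06-2X/6-311+G(d,p)//B3LYP-D3(BJ)/def2-SVP in the gas phase, in electronic energy, between the separate, relaxed molecules of the two sides.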